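`c1ccc(OC[C:2]2([F:5])[N:9]=[N:7]2)cc1`

The bonds that have to be broken are C2-N9 and C2-N7, in the reaction `c1ccc(OC[C:2]2([F:5])[N:9]=[N:7]2)cc1>>c1ccc(OC[C:2][F:5])cc1.[N:9]#[N:7]`. As drawn, from left to right, this step is a loss of dinitrogen from a diazirine to a carbene. The reactant, `[F:5][C:2]1(COc2ccccc2)[N:9]=[N:7]1`, holds a three-membered ring of C2, N9 and N7, in which N9 and N7 are joined to one another by a double bond and each of them is joined to C2 by a single bond. C2 is the one saturated ring atom, and it carries two substituents outside the ring: the fluorine atom F5 and a methylene carbon. That methylene carbon is bonded to an ether oxygen, and the oxygen to a phenyl ring. N9 and N7 carry no substituent, and the ring bears no formal charge. Breaking C2-N9 and C2-N7 opens the ring at both bonds to C2. N9 and N7 make up one product, `[N:9]#[N:7]`. N9-N7 rises to a triple bond. The other product, `[F:5][C:2]COc1ccccc1`, is the carbene, whose C2 now bears F5 and the methylene carbon as its two substituents. Measured from the reactant at its lowest located minimum, the two barriers share one level, B3LYP-D3(BJ)/def2-SVP in the gas phase, which also gave geometries and harmonic frequencies; in this class one molecule passes through the saddle point. No vibration is ever at rest; what all of them keep at absolute zero is the zero-point energy, and its change enters the barrier. This step's barrier goes from 36.7 kcal/mol in electronic energy to 34.3 kcal/mol with zero-point energy: by -2.4 kcal/mol. -2.2 kcal/mol is the median correction over 106 of the class's steps, and -2.4 kcal/mol to -1.7 kcal/mol holds four in five of them; the step told here lies at the lower end of that range. Take 2.2 kcal/mol off a further step's electronic barrier to estimate its barrier with zero-point energy; of the class's counted steps at least four in five lay within the margin, 0.5 kcal/mol. For this step the median correction gives 34.5 kcal/mol, the computed barrier 34.3 kcal/mol: a gap of 0.2 kcal/mol, inside the margin.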